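In `CCO[C@@H:9](C)[C:1](=O)[CH:7]=[N+:4]=[N-:8]>>CCO[C@@H:9](C)[CH:7]=[C:1]=O.[N:4]#[N:8]`, C9-C7 has to form while C9-C1 and C7-N4 have to break: what is this step, and how high is its barrier?

As drawn, from left to right, this step is a Wolff rearrangement.

The reactant `CCO[C@@H:9](C)[C:1](=O)[CH:7]=[N+:4]=[N-:8]` is a diazo ketone. Its carbonyl carbon, C1, carries the ketone oxygen and two carbon neighbours, C9 and C7. C9 is a stereocentre bearing a hydrogen, a methyl group and an ethoxy group. C7 bears one hydrogen and the diazo group, in which C7 is drawn double to N4, N4 carries a formal positive charge, and the terminal N8 carries a formal negative charge. Two molecules stand on the right. One is dinitrogen, `[N:4]#[N:8]`: C7-N4 is lost, and N4-N8, drawn double in the reactant, is a triple bond here. The other is the ketene `CCO[C@@H:9](C)[CH:7]=[C:1]=O`. Its new bond C9-C7 places the stereocentre on C7, and C1-C7 rises to a double bond. C1 now bears two double bonds, one to C7 and one to oxygen.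

Geometries from B3LYP-D3(BJ)/def2-SVP; on them electronic energies in the gas phase, barriers from the reactant at its lowest located minimum. The barrier of this step: 44.9 kcal/mol at B3LYP-D3(BJ)/def2-SVP; 40.2 kcal/mol at B3LYP-D3(BJ)/def2-TZVP; the move, -4.7 kcal/mol. That move has a median of -5.7 kcal/mol in its class (107 steps computed alike) and runs from -6.2 kcal/mol to -4.9 kcal/mol in eight of ten: this step lies over the upper end of that span. The barrier at B3LYP-D3(BJ)/def2-TZVP of a next step computed alike is estimated by its barrier at B3LYP-D3(BJ)/def2-SVP with the class's median added, give or take 0.8 kcal/mol: eight of ten or more of the counted steps lay inside. Taken as it is, this step's barrier at B3LYP-D3(BJ)/def2-SVP misses the one at B3LYP-D3(BJ)/def2-TZVP by 4.7 kcal/mol; with the median added the sum reads 39.2 kcal/mol and misses by 1.0 kcal/mol: outside the allowance. This step is itself among the 107 steps counted.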